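`F[Si:9](F)(F)[CH2:6]/[CH:8]=[CH:1]/Cl>>F[Si:9](F)(F)[C@H:1](Cl)[CH:8]=[CH2:6]`

`F[Si:9](F)(F)[CH2:6]/[CH:8]=[CH:1]/c1cccnc1>>F[Si:9](F)(F)[C@@H:1](c1cccnc1)[CH:8]=[CH2:6]`

The pair shown is made of two reactions of a single class: from left to right as drawn, a 1,3-silyl shift of an allylsilane each time.

The single change between the two reactions is the group on C1: the chloro member has a chlorine atom there, the 3-pyridyl member a pyridine ring joined through a ring carbon, with the ring nitrogen two bonds from that carbon. On the left-hand side of each reaction stands an allylsilane: a trifluorosilyl group, Si9 with its three fluorine atoms, is bonded to the methylene carbon C6, C6 is joined to C8, and C8 is double-bonded to C1, which bears one hydrogen and the changed group. On the right-hand side, Si9 with its fluorine atoms stands on C1, and C6 is the terminal methylene end of a vinyl group on C1. C1 now carries four different groups and is a stereocentre. In both reactions the right-hand side has the Si9-C1 bond, which the left-hand side lacks, and the Si9-C6 bond is gone. C8-C1 drops to a single bond, and C6-C8 rises to a double bond. On both sides the changed group is bonded directly to C1, an atom whose bonds change; on the right-hand side it shares that atom with Si9.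

Two reaction energies within 1.0 kcal/mol of each other are too close to call; otherwise the more negative one is named as the lower; the four numbers rest on the structures optimised at B3LYP-D3(BJ)/def2-SVP; the four reaction energies are electronic energies, computed for the gas phase; a reaction energy is, for both members, the difference between the reactant and the product, each at its lowest located minimum, left-hand side subtracted from right-hand side.

At B3LYP-D3(BJ)/def2-SVP the chloro member shows a reaction energy of 4.7 kcal/mol, the 3-pyridyl member one of 6.0 kcal/mol: a difference of 1.3 kcal/mol, and the chloro member lies lower.

At B3LYP-D3(BJ)/def2-TZVP, 4.6 kcal/mol is computed as the reaction energy of the chloro member, 6.8 kcal/mol as that of the 3-pyridyl member, so that the chloro member lies 2.2 kcal/mol lower.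

The difference, the 3-pyridyl member's reaction energy less the chloro member's, is what a formal exchange would cost or give: the 3-pyridyl member's reaction forwards together with the chloro member's backwards.

The chloro member's reaction energy shifts by -0.1 kcal/mol between B3LYP-D3(BJ)/def2-SVP and B3LYP-D3(BJ)/def2-TZVP; the 3-pyridyl member's shifts by +0.8 kcal/mol: the difference goes from +1.3 kcal/mol to +2.2 kcal/mol, a change of 0.9 kcal/mol.

In this class, where 245 pairs of 186 reactions are counted, a reaction energy shifts by 0.5 kcal/mol in the median, a difference by 0.4 kcal/mol (sizes only); eight in ten differences change by 0.8 kcal/mol at most; 137 pairs can be ranked at B3LYP-D3(BJ)/def2-SVP, and at B3LYP-D3(BJ)/def2-TZVP the ranking is unchanged in 110, reversed in none and lost, as too close, in 27; this pair is part of that count.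

For a pair of the class that was not counted, the difference at B3LYP-D3(BJ)/def2-TZVP can be put equal to the one at B3LYP-D3(BJ)/def2-SVP, a rule that is off by 0.8 kcal/mol or less eight times out of ten; of the 137 ranked pairs the ranking survives in 110; one reaction energy alone shifts by 0.5 kcal/mol in the median, more than the 0.4 kcal/mol of a difference but short of double; what is measured is the change of level, not the error of either level.

In this pair the difference changes by 0.9 kcal/mol, outside the rule's 0.8 kcal/mol; the ranking is the same both times: the chloro member lies lower at B3LYP-D3(BJ)/def2-SVP and at B3LYP-D3(BJ)/def2-TZVP.

How often such an estimate holds was counted on some computed cases of the class; for further cases it may hold less often.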